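What can a person tell about this transition state from the drawn structures alone, and how close does that come to the calculation?

Let us begin with what the forecaster could see and what it could not. It had the structures, the bonds that change, the level of theory, the medium and the question; it had no number from the calculation at all. Here is the step as it was drawn: `FC(F)(F)[C:1]#[N+:5][O-:4].CSC1=CC(=O)[CH:3]=[CH:8]C1=O>>CSC1=CC(=O)[C@H:3]2[O:4][N:5]=[C:1](C(F)(F)F)[C@H:8]2C1=O`.

The step drawn here, read from left to right, is a 1,3-dipolar cycloaddition of a nitrile oxide to an alkene.

Partner A is `[O-:4][N+:5]#[C:1]C(F)(F)F`, which bears C1, O4 and N5, and partner B is `CSC1=CC(=O)[CH:3]=[CH:8]C1=O`, which bears C3 and C8. Now read the drawing. In partner A, C1 carries the trifluoromethyl group and is bonded to N5, which bears O4. In partner B, C3 and C8 share a double bond in a six-membered ring that also holds two carbonyl groups and a methylthio group. Two bonds form, C1-C8 and O4-C3, and C8-C3 drops to a single bond and C1-N5 to a double bond in the same step. The product holds a new five-membered ring of C3, O4, N5, C1 and C8.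

From there the forecaster went on to the barrier. To the forecaster both partners looked poor in electrons, with the trifluoromethyl group pulling on the dipole and the two carbonyl groups pulling on the double bond. The forecaster thought a low-lying empty orbital on partner B should keep the electronic barrier down. The forecaster reasoned that two molecules becoming one would lose freedom of motion, and that this loss should put the free-energy barrier well above the electronic one.

The forecaster mistook the carbon end of the dipole for the more nucleophilic terminus, which in a nitrile oxide is the oxygen. The forecaster expected C1-C8 to be the more developed bond at the transition state, and it expected a longer O4-C3 distance. The forecaster concluded that a low electronic barrier and a strong release of energy should make the transition state early with long forming bonds.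

Now we can turn to the calculation. What follows is free energy (low modes after Grimme, 1 atm) at ωB97M-V/def2-TZVP on geometries from B3LYP-D3(BJ)/def2-SVP in the gas phase, with each barrier counted from the separated molecules, wherever nothing else is named. The path runs in one stage. The climb to the saddle point comes out as a 25.0 kcal/mol barrier in free energy (low modes after Grimme, 1 atm) above the separated molecules at ωB97M-V/def2-TZVP//B3LYP-D3(BJ)/def2-SVP in the gas phase. The blind forecast of 22.0 kcal/mol for the barrier in free energy (low modes after Grimme, 1 atm) above the separated molecules at ωB97M-V/def2-TZVP//B3LYP-D3(BJ)/def2-SVP in the gas phase turned out 3.0 kcal/mol too low. The step as a whole comes with a reaction energy of -28.0 kcal/mol in free energy (low modes after Grimme, 1 atm) between the separate, relaxed molecules of the two sides at ωB97M-V/def2-TZVP//B3LYP-D3(BJ)/def2-SVP in the gas phase.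

Next, the geometry, taking the new carbon-carbon bond to begin with. The optimised structure has C1-C8 at 2.18 Å at the transition state. The forecast of 2.18 Å for C1-C8 turned out exactly right, which counts as a hit. The finished ring has C1-C8 at 1.52 Å at the product end of the path.

On the oxygen side of the ring, the saddle point shows O4-C3 at 2.35 Å at the transition state. The forecast of 2.40 Å for O4-C3 turned out 0.05 Å too long, which counts as a hit. The finished ring has O4-C3 at 1.47 Å at the product end of the path.

Lengths are one measure, and electrons give us another. Bond orders are Wiberg bond orders in the IAO basis and charges are IAO charges, at B3LYP-D3(BJ)/def2-SVP. Among the bonds already present in the partners, the saddle point has a C1-N5 bond order of 2.08 at the transition state, a C8-C3 bond order of 1.54 and an O4-N5 bond order of 1.47.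

Then look at the atoms of the new bonds, one at a time. For C1 the path has a charge of -0.08 e on C1 at the reactant end of the path and a charge of -0.03 e on C1 at the transition state. O4 carries a charge of -0.31 e on O4 at the reactant end of the path and a charge of -0.25 e on O4 at the transition state. On partner B, C8 has a charge of -0.17 e on C8 at the reactant end of the path and a charge of -0.18 e on C8 at the transition state. C3 has a charge of -0.13 e on C3 at the reactant end of the path and a charge of -0.13 e on C3 at the transition state.

That leaves the question of how far the new bonds have come. The saddle point has a C1-C8 bond order of 0.30 and an O4-C3 bond order of 0.21. C1-C8 has covered 31% of the way to its product bond order, and O4-C3 has covered 23% of the way to its product bond order. The two forming bonds have made 27% of their change in bond order on average. The blind forecast that the transition state would be early holds: the saddle point is early.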